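The question is which bonds change in the step `C/[N:7]=[C:8](C(F)(F)F)/[CH:2]=[CH:6]\[O:5][SiH:3](C)C>>C[N:7](/[C:8](C(F)(F)F)=[CH:2]\[CH:6]=[O:5])[SiH:3](C)C` and how high its barrier is.

N7-Si3 forms and O5-Si3 breaks: one bond is made and one is lost outright, and both belong to the same silicon atom. Si3 starts on O5 and ends on N7, and it carries its hydrogen and its two methyl groups with it. Reading along the backbone from oxygen to nitrogen, the atoms run O5, C6, C2, C8, N7, so silicon passes from one end of this chain to the other. Every other substituent stays where it is drawn: N7 keeps its methyl group, C8 keeps the trifluoromethyl group, and C2 and C6 each keep their hydrogen.

The chain between the two ends has to change its bonding to match. In the reactant N7 is doubly bonded to C8 and singly bonded to its methyl carbon. With silicon as a third partner on this nitrogen, N7-C8 drops to a single bond. C8 then needs a new double bond, and C8-C2 rises to a double bond. That leaves C2-C6, which drops to a single bond, and C6-O5, which rises to a double bond. O5 ends up bonded to C6 alone, as the oxygen of an aldehyde group, while N7 ends up with three single bonds. Each side has two double bonds in the chain: N7-C8 and C2-C6 in the reactant, C8-C2 and C6-O5 in the product. Neither side carries a formal charge, and the two structures are isomers.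

How high is the barrier to this transfer of silicon?

Each number in a solvent rests on single points at the gas-phase geometries, in electronic energy at B3LYP-D3(BJ)/def2-SVP, and is set against the gas phase; the barrier is counted from the minimum at the reactant end of the path; up to 0.5 kcal/mol counts as about the same. For the transfer of Si3 from O5 to N7, the calculation arrives at a barrier of 4.9 kcal/mol in the gas phase. With the conductor-like model, acetonitrile lowers the barrier by 0.6 kcal/mol; toluene lowers it by 0.3 kcal/mol: the second counts as about the same as in the gas phase. With SMD, acetonitrile lowers the barrier by 0.7 kcal/mol; toluene lowers it by 0.2 kcal/mol: the second counts as about the same as in the gas phase. The conductor-like model and SMD lie within 0.5 kcal/mol of each other in the barrier, for each solvent. By charge is meant the IAO charge. The labelled atoms as drawn are the nitrogen N7, the carbon C8 that bears the trifluoromethyl group, the two carbons C2 and C6 that bear hydrogen, the oxygen O5 and the silicon Si3, and the bonds that change at them are N7-Si3, O5-Si3, C8-C2, C6-O5, N7-C8 and C2-C6. At the transition state the labelled atoms bear about as much charge, signs aside, as at the reactant end of the path. In every 100 steps computed alike whose labelled atoms bear about as much charge, signs aside, at the transition state, acetonitrile in the conductor-like model lowers the barrier in 51, raises it in 16 and leaves it about the same in 33: this step belongs to the 51 with the lower barrier; in SMD acetonitrile lowers this step's barrier.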